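Student: Which bonds are made and broken in this step, and what margin do I keep when I meet a further step of its class?

Tutor: The bonds to make and break carry their atom labels in the drawn reaction: `C[C:6](C[CH:5]=O)=[C:7](N)N>>C[C@:6]1([CH:7](N)N)C[C:5]1=O`. What changes in this step is this: a carbon-carbon bond forms, a carbon-hydrogen bond forms, a carbon-hydrogen bond breaks and a carbon-carbon double bond becomes a single bond; the class of this step holds steps that start from one molecule, taken from a public data set and computed anew, that share one pattern of such changes with it. Membership goes by the changing bonds and by which of them share an atom, not by what else the molecule bears; the largest member has 9 non-hydrogen atoms.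

Start with the reactant, `C[C:6](C[CH:5]=O)=[C:7](N)N`, which is one open chain. C5 is an aldehyde carbon: it bears an oxygen by a double bond, the hydrogen H5, and a methylene group that links it to C6. C6 bears a methyl group as well as that methylene, and it stands in a double bond to C7. C7 bears two amino groups and no hydrogen. Two bonds form in this step, C6-C5 and C7-H5. One bond breaks, C5-H5, and C7-C6 drops to a single bond. At the saddle point the reacting atoms C5, H5, C7 and C6 form a ring of four atoms.

The product, `C[C@:6]1([CH:7](N)N)C[C:5]1=O`, is a cyclopropanone. Its new feature is a three-membered ring of C5, C6 and the methylene carbon. C5 is now a ketone carbon in that ring. C6 is drawn as a stereocentre and bears the methyl group and C7 outside the ring. C7 now bears the former H5 beside its two amino groups.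

The two barriers told here count from the minimum at the reactant end of the path; in this class one molecule passes through the saddle point; all at B3LYP-D3(BJ)/def2-SVP, geometries and harmonic frequencies too, as an ideal gas at 298.15 K and 1 atm. A Gibbs free energy of activation adds to the electronic barrier the changes in zero-point energy, thermal enthalpy and, times minus the temperature, entropy. In free energy the barrier of this step reads 64.1 kcal/mol, in electronic energy 65.2 kcal/mol: they differ by the correction, -1.1 kcal/mol. In the 53 steps counted for this class the median correction is -3.0 kcal/mol, four in five from -4.1 kcal/mol to -1.1 kcal/mol; this step's correction lies at the upper end of that range. For a further step of the class: its electronic barrier less 3.0 kcal/mol, margin 1.9 kcal/mol: enough in at least four of five counted steps. On this step the rule predicts 62.2 kcal/mol, the calculation finds 64.1 kcal/mol, 1.9 kcal/mol away, inside the margin.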